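I begin with the frontier orbitals, and for that I need the step as drawn: `Fc1cccc([N:4]=[N+:2]=[N-:7])c1.CO/[CH:9]=[CH:5]/C#N>>CO[C@H:9]1[N:7]=[N:2][N:4](c2cccc(F)c2)[C@@H:5]1C#N`. Partner A is `[N-:7]=[N+:2]=[N:4]c1cccc(F)c1`, which bears N2, N4 and N7, and partner B is `CO/[CH:9]=[CH:5]/C#N`, which bears C5 and C9. For partner A I note the HOMO of partner A at -6.6 eV at B3LYP-D3(BJ)/def2-SVP and the LUMO of partner A at -1.3 eV at B3LYP-D3(BJ)/def2-SVP. For partner B I note the HOMO of partner B at -6.8 eV at B3LYP-D3(BJ)/def2-SVP and the LUMO of partner B at -1.1 eV at B3LYP-D3(BJ)/def2-SVP. Which pairing of orbitals has the narrower gap? The gap from the HOMO of partner A to the LUMO of partner B at B3LYP-D3(BJ)/def2-SVP, 5.5 eV, and the gap from the HOMO of partner B to the LUMO of partner A at B3LYP-D3(BJ)/def2-SVP, 5.5 eV, are about the same. The orbitals leave me with that, and I move on to the structures.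

As drawn, from left to right, this step is a 1,3-dipolar cycloaddition of an azide to an alkene.

I read the drawing atom by atom. N4, N2 and N7 form a chain. N4 carries a benzene ring bearing fluorine. C5 and C9 are the alkene carbons. C5 carries the cyano group and C9 carries the methoxy group. Two bonds form: N4-C5 and N7-C9. Each end of the chain meets one alkene carbon, so a ring closes. The product holds a ring of five atoms. C5-C9 drops to a single bond. N4-N2 drops to a single bond. That is my list of changes, and I stand by it.

Now I have open questions. How long are the new bonds at the transition state? How far has each come? Where does that point lie between the two ends? Which partner gives electrons? What does the bending cost, and how high is the climb?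

I take the geometry next. The saddle point has lengths of 2.10 Å for N4-C5 and 2.03 Å for N7-C9 at the transition state. Charges are IAO charges and bond orders are Wiberg bond orders in the IAO basis, at B3LYP-D3(BJ)/def2-SVP. Here I read N4-C5 with a bond order of 0.35 at the transition state and N7-C9 with a bond order of 0.43. The bonds already present in the partners carry N4-N2 with a bond order of 1.38, C5-C9 with a bond order of 1.33 and N7-N2 with a bond order of 2.03. For progress, the two forming bonds have made 40% of their change in bond order on average. As for its place on the path, the transition state is central. Is there an intermediate on the way? In the calculation, the path has a single stage.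

Now the electrons. Partner B has given up 0.07 e of charge at the transition state.

Energies come next. Unless the sentence names something else, read every energy as electronic energy at ωB97M-V/def2-TZVP on geometries from B3LYP-D3(BJ)/def2-SVP in the gas phase and every barrier as measured from the complex of the two partners. The climb comes out as a 29.0 kcal/mol barrier at ωB97M-V/def2-TZVP//B3LYP-D3(BJ)/def2-SVP in the gas phase, in electronic energy, above the complex of the two partners. I want the cost of bending each partner into shape. Splitting the barrier at the lower level, the 26.9 kcal/mol of electronic energy to distort partner A, the 13.1 kcal/mol of electronic energy to distort partner B and the electronic interaction energy of -20.1 kcal/mol between them add up to the barrier of 19.9 kcal/mol in electronic energy above the separated molecules at B3LYP-D3(BJ)/def2-SVP in the gas phase. Where does the step end? The ring closes with a reaction energy of -17.5 kcal/mol at ωB97M-V/def2-TZVP//B3LYP-D3(BJ)/def2-SVP in the gas phase, in electronic energy, between the minima at the two ends of the path.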